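Start with what the forecaster could see, and what it could not. It saw the structures, the bonds that change, the level and the medium, and it saw no number from the calculation. You get the same view of the step: `C[Si](C)(C)c1cc[c:5](-[c:3]2[n:4][o:9][c:8](=O)[o:6]2)cc1>>C[Si](C)(C)c1cc[c:5]([N:4]=[C:3]=[O:6])cc1.O=[C:8]=[O:9]`.

The step drawn here, read from left to right, is a loss of carbon dioxide from a dioxazolone to an isocyanate (the Lossen type).

Read the left side with me. The reactant carries a five-membered ring made of two carbons, two oxygens and one nitrogen, and a benzene ring hangs on one of its carbons. Which atom is which? C3 is bonded to N4 and O6, N4 to O9, and O9 to C8, while C8 closes back onto O6 and also carries a doubly bonded oxygen outside the ring. C5 is the benzene carbon joined to C3, and a trimethylsilyl group stands opposite it on the benzene ring. On the right, C5 sits on N4 of the isocyanate chain N4, C3, O6, and C8 leaves with O9 and the outer oxygen as carbon dioxide. So which bonds must change? C5-N4 forms, while C5-C3, N4-O9 and C8-O6 break.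

What would you guess from that alone? The forecaster reasoned that N4-O9 was the weakest bond. It expected that bond to be the most advanced coordinate at the saddle point. The aryl shift should lag behind it, with C5 still bound to C3. So C5-N4 should still be long at the saddle point. C8-O6 should be stretched from its ring value, but it should still be far from gone. The forecaster judged the transition state to be early, since one weak bond would stretch while the other changes would barely have begun. The forecaster reasoned that dioxazolones of this sort would decompose on moderate heating, and it inferred its barrier from that.

Now open the optimised saddle point, and start with the forming bond. The calculation pairs a C5-N4 distance of 1.39 Å at the product end of the path with a C5-N4 distance of 2.14 Å at the transition state. The forecast of 2.15 Å for C5-N4 came out 0.01 Å too long, which counts as a hit.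

Next comes the bond between C8 and O6. The computed path runs from a C8-O6 distance of 1.38 Å at the reactant end of the path to a C8-O6 distance of 2.08 Å at the transition state. As for that ring bond, the forecast of 1.70 Å for C8-O6 came out 0.38 Å too short.

What of the other two breaking bonds? You read them the same way. The ring bond to nitrogen runs from an N4-O9 distance of 1.41 Å at the reactant end of the path to an N4-O9 distance of 1.95 Å at the transition state. The bond from the benzene ring runs from a C5-C3 distance of 1.46 Å at the reactant end of the path to a C5-C3 distance of 1.53 Å at the transition state.

Next you need one convention. Charges are IAO charges and bond orders are Wiberg bond orders in the IAO basis, at B3LYP-D3(BJ)/def2-SVP. Compare the breaking bonds at the saddle point: the bond order of N4-O9 at the transition state, 0.34, is larger than that of C8-O6, 0.23, and the bond order of C5-C3 at the transition state, 0.85, is larger than that of N4-O9, 0.34. Look also at C3-O6 with a bond order of 1.48 at the transition state and O9-C8 with a bond order of 1.66.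

Now follow the ring oxygens. You find a charge of -0.30 e on O6 at the reactant end of the path, then a charge of -0.46 e on O6 at the transition state. The other one has a charge of -0.21 e on O9 at the reactant end of the path, then a charge of -0.31 e on O9 at the transition state.

How far has each bond come? N4-O9 has covered 66% of the way to its product bond order, and C8-O6 has covered 77% of the way to its product bond order. So the forecast that N4-O9 would be the most advanced bond does not hold: C8-O6 is further along. For the two bonds at the aryl carbon, C5-N4 has covered 16% of the way to its product bond order, and C5-C3 has covered 21% of the way to its product bond order. The four forming and breaking bonds have made 45% of their change in bond order on average, and the saddle point has a synchronicity of 0.61 at the transition state. The blind forecast that the transition state would be early does not hold: the saddle point is central. Along the path the bonds change in one stage.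

How high is the climb, then? The level is M06-2X/def2-TZVP//B3LYP-D3(BJ)/def2-SVP in the gas phase and the energies are given in free energy (harmonic, 1 M), unless something else is named; a barrier is counted from the reactant at its lowest located minimum. Begin with the whole step: the two sides differ by a reaction energy of -51.9 kcal/mol in free energy (harmonic, 1 M) between the separate, relaxed molecules of the two sides at M06-2X/def2-TZVP//B3LYP-D3(BJ)/def2-SVP in the gas phase.

Does a surrounding medium shift the climb? Going from the gas phase to the SMD (solvation model based on density) continuum model of acetonitrile at B3LYP-D3(BJ)/def2-SVP, in electronic energy, moves the barrier, counted from the reactant at its lowest located minimum, by 1.0 kcal/mol, which counts as about the same. The other medium tells you this: going from the gas phase to the SMD (solvation model based on density) continuum model of toluene at B3LYP-D3(BJ)/def2-SVP, in electronic energy, moves the barrier, counted from the reactant at its lowest located minimum, by 0.4 kcal/mol, which counts as about the same.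

Now take the climb itself, one method after another. On the geometries optimised at B3LYP-D3(BJ)/def2-SVP, the saddle point's and those of the minima on both sides, the barrier in free energy (harmonic, 1 M) above the reactant at its lowest located minimum in the gas phase comes to 37.5 kcal/mol at B3LYP-D3(BJ)/def2-SVP, 42.5 kcal/mol at M06-2X/6-311+G(d,p), 48.1 kcal/mol at M06-2X/6-31G(d), 44.8 kcal/mol at ωB97X-D/def2-SVP and 45.1 kcal/mol at M06-2X/def2-TZVP. The blind forecast of 31.0 kcal/mol for the barrier in free energy (harmonic, 1 M) above the reactant at its lowest located minimum at M06-2X/def2-TZVP//B3LYP-D3(BJ)/def2-SVP in the gas phase came out 14.1 kcal/mol too low.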